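Where on its path does the saddle point of the step `Fc1ccccc1[C:9]#[N+:2][S-:6].c1coc([C:5]#[CH:7])c1>>Fc1ccccc1-[c:9]1[n:2][s:6][cH:7][c:5]1-c1ccco1` lie, and where does that place it among the steps of its class?

C9-C5 and S6-C7 have to be made: these are the two new bonds, and they tie the two molecules to each other at both ends. No bond breaks outright. C9-N2 and C5-C7 are each drawn as a triple bond in the reactants and as a ring bond in the product, and each stays between the same two atoms. The first reactant is `Fc1ccccc1[C:9]#[N+:2][S-:6]`, a chain of C9, N2 and S6 in which N2 carries a formal positive charge and S6 a formal negative charge. The second reactant is `[CH:7]#[C:5]c1ccco1`, a terminal alkyne whose two triple-bonded carbons are C5 and C7. The product is `Fc1ccccc1-c1nscc1-c1ccco1`, which holds a new five-membered ring of one nitrogen, one sulfur and three carbons, and carries a fluorophenyl ring and a furan ring as substituents. As drawn, from left to right, this step is a 1,3-dipolar cycloaddition of a nitrile sulfide to an alkyne.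

Now the reacting atoms, one at a time. C9 bears a phenyl ring, and a fluorine sits on the ring carbon next to the point of attachment. N2 has no substituent: it is bonded to C9 and S6 alone. S6 is the open end of the chain and is bonded to N2 alone. C5 is the substituted end of the alkyne, and it bears a furan ring, joined through the ring carbon next to the ring oxygen. C7 is the unsubstituted end and bears a hydrogen. Each of these groups stays on its atom through the step. C5 meets C9, and C7 meets S6. The ring of the product therefore runs C9, N2, S6, C7, C5 and back to C9. The fluorophenyl ring on C9 and the furan ring on C5 stand on neighbouring ring atoms, and the hydrogen on C7 stands beside S6.

How far a bond has come means the share that it has made of its change in Wiberg bond order between the path's two ends; energies are electronic, at B3LYP-D3(BJ)/def2-SVP, in the gas phase, counted from the complex of the two partners. 15.2 kcal/mol up to the saddle point, -69.8 kcal/mol from end to end of the path. The saddle point has C9-C5 at 2.37 Å (bond order 0.21) and S6-C7 at 2.54 Å (bond order 0.31). There the two forming bonds have come 21% of their way on the mean; in its class, 205 steps computed alike, the median is 18% and eight of ten lie between 16% and 20%: this step lies at the upper edge of that span, within a point of its end. Cut in two at their median reaction energy, -75.4 kcal/mol, these steps part so: the more downhill half has its saddle points at a median of 17%, the other half at 19%: in this class the bonds have come less far at the saddle points of the more downhill steps; this step is of the less downhill half. Beside two other classes computed alike, from the most downhill on, each with its median reaction energy and the median of how far the bonds have come at its saddle points: this step's class, 205 steps: -75.4 kcal/mol, 18%; a transfer of two hydrogens from an amine borane to an imine, 36 steps: -19.1 kcal/mol, 38%; a four-electron ring opening of a 1-azetine, 284 steps: -6.2 kcal/mol, 46%. In this step's class the bonds have come within 2 points of the class's median in eight of ten or more of the steps: so much to allow for on a next step of the class; less far the more downhill that next step is. On the same geometries the more reliable ωB97M-V/def2-TZVP gives this step a reaction energy of -79.4 kcal/mol. At ωB97M-V/def2-TZVP the median reaction energy for this step's class would be about -83 kcal/mol in place of -75.4 kcal/mol.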